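`C[CH:8]=[C:1](O)O.C=[CH:2][O:6]N`

How far apart do the two calculations put the barrier of this step, and what should I allow for on the next step of its kind?

Start with the groups at the reacting atoms: two hydroxyl groups sit on C1, a methyl group and one hydrogen sit on C8, and an amino group sits on O6 in the partner molecule, as the drawing shows: `C[CH:8]=[C:1](O)O.C=[CH:2][O:6]N>>C=[CH:2][CH:8](C)[C:1](O)(O)[O:6]N`.

The bonds that change in this step: a carbon-carbon bond forms, a carbon-oxygen bond forms, a carbon-oxygen bond breaks and a carbon-carbon double bond becomes a single bond; the members of its class, steps that start from two molecules, drawn from a public data set and recomputed here, share this pattern.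

The class takes in which changing bonds share an atom and leaves out all else in a structure; in size the members go up to 10 non-hydrogen atoms.

Now take the molecules in turn. The one with C1 and C8 is a propene whose end carbon bears both hydroxyl groups, and its double bond lies between C1 and C8. The other is a vinyl group on oxygen: C2 carries one hydrogen, has a double bond to a methylene end and a single bond to O6, and O6 links on to the nitrogen of the amino group. The new bond C8-C2 joins the carbon with the methyl group to the vinyl carbon. C1-O6 forms, C2-O6 breaks, and C1-C8 drops to a single bond. At the saddle point C1, C8, C2 and O6 form a ring of four atoms. In the product C8 bears the vinyl group, and C1 bears the oxygen of the amino-oxy group beside its two hydroxyl groups.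

Both barriers are electronic energies in the gas phase, counted from the separated molecules, on geometries from B3LYP-D3(BJ)/def2-SVP.

This step's barrier is 53.8 kcal/mol at B3LYP/def2-SVP and 47.3 kcal/mol at B3LYP-D3(BJ)/def2-SVP: it moves by -6.5 kcal/mol.

Of its class 179 steps are computed alike: for them that move has a median of -6.4 kcal/mol, and eight of ten lie between -8.1 kcal/mol and -5.2 kcal/mol: this step lies inside that span.

The barrier at B3LYP-D3(BJ)/def2-SVP of a next step computed alike is estimated by its barrier at B3LYP/def2-SVP with the class's median added, give or take 1.7 kcal/mol: in the class itself that held for eight of ten or more of the steps.

If nothing is added, this step's barrier at B3LYP/def2-SVP is 6.5 kcal/mol off the one at B3LYP-D3(BJ)/def2-SVP; with the median added the sum reads 47.4 kcal/mol and misses by 0.1 kcal/mol: within the allowance.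

This step belongs to the 179 steps counted.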